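The moving part is a single bond joining two aromatic rings, and I have two cases of it to work through.

Molecule A is `n1[cH:9][c:10]2[c:8](-[c:7]3[cH:6]ccc(-c4nc5CCNCc5s4)[c:3]3[CH3:4])[cH:2]ccc2n1C`. Its axis, C7-C8, joins a benzene ring to the six-membered ring of a fused pair, whose five-membered partner holds two neighbouring nitrogens, with a methyl group on one of them. Farther out, the benzene ring carries a five-membered ring with sulfur and nitrogen, itself fused to a six-membered ring holding an amine nitrogen.

Molecule B is `n1cc[nH]c1[C@H]1CC[c:14]2[c:12]([cH:15]ccc21)-[c:11]1[cH:17]no[c:18]1[CH3:16]`. Its axis, C11-C12, joins a five-membered ring holding neighbouring nitrogen and oxygen atoms to a benzene ring. That benzene ring is fused to a five-membered all-carbon ring, and an imidazole hangs from the carbon of that ring bonded to the benzene ring.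

In each the step is a turn about the bond between two aromatic rings, through the flat form. What is alike at the moving part: a single bond between ring carbons, with two ring atoms flanking it on each side. What differs: molecule A sets a six-membered ring against a six-membered ring, and molecule B sets a five-membered ring against a six-membered ring. The origin of both geometries and energies is the neural network potential OrbMol v2. I read each axis by its four flanking atoms, then follow them through the turn.

Take the first drawing. Around C7-C8 of molecule A, C3 bears a methyl group, C6 bears a hydrogen, C10 belongs to a fused ring and C2 bears a hydrogen. At the saddle point C3 of molecule A faces C2 and C6 faces C10. The twist of one ring against the other of molecule A is about 65° before the turn, 2° in the transition structure and about 60° after the turn. The torsion C3-C7-C8-C10 of molecule A is 176° at the transition state. Where C3 of molecule A passes C2, H4···H2 closes to 1.89 Å in the transition state. Where C6 of molecule A passes C10, the nearest approach is H6···H9 at 1.75 Å. In the drawing, H9 sits on the five-membered ring, on the carbon bonded to C10. C7-C8 of molecule A moves from 1.49 Å through 1.50 Å in the transition structure to 1.49 Å, and the angle C7-C8-C2 of molecule A keeps the value 122° from start to end.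

The potential approximates ωB97M-V with def2-TZVPD. The second drawing gets the same walk. Of the four atoms beside the axis of molecule B, C18 bears a methyl group, C17 bears a hydrogen, C14 belongs to a fused ring and C15 bears a hydrogen. In that five-membered ring, C18 is bonded to the oxygen and C17 to the nitrogen. Going through the plane brings C18 of molecule B past C15 and C17 past C14. The twist about C11-C12 of molecule B moves from about 45° through 7° at the saddle to about 55°. At the transition state, where C18 of molecule B meets C15, H16···H15 is down to 2.19 Å.

That settles the geometry, and the energies come next. Energies are gas-phase electronic energy, measured from the starting form. The turn costs a barrier of 14.7 kcal/mol for molecule A, against a barrier of 3.6 kcal/mol for molecule B. Each barrier comes from one starting conformer only. The end minus the start of molecule A is 0.4 kcal/mol, too little to call one the lower, and end minus start of molecule B comes to 0.7 kcal/mol, and the two count as level.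

Which of the two turns at the lower cost? Molecule B passes over a barrier 11.1 kcal/mol lower than that of molecule A. Keep both drawings in view here, with their different rings and their different groups out past the axis. These are different molecules, so a gap in barrier need not come from the axis alone. These notes stop at what the two paths give. One way over the top was computed for each molecule, and more may exist.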